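When the sulfine `CC(=O)/[C:9](C)=[S+:6]/[O-:8]` meets the alkyne `FC(F)(F)OC[C:2]#[CH:5]`, which atoms join up, and how high is the barrier for each way of joining them?

Let us start with what the drawings tell us, one atom at a time. In the sulfine, C9 carries an acetyl group and a methyl group and is doubly bonded to S6. S6 in turn carries O8. As drawn, S6 bears a positive formal charge and O8 a negative one. The atoms that take new bonds are C9 and O8, the two ends of the chain C9, S6, O8. In the alkyne, C2 carries a methylene group that leads through an oxygen to the trifluoromethyl group, while C5 carries a hydrogen. The two alkyne carbons are therefore different, and there are two ways to join the ends. Each way closes a ring of five atoms: C9, S6, O8 and the two alkyne carbons.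

In the substituted carbon at carbon path, drawn as `CC(=O)/[C:9](C)=[S+:6]/[O-:8].FC(F)(F)OC[C:2]#[CH:5]>>CC(=O)[C@@:9]1(C)[S:6][O:8][CH:5]=[C:2]1COC(F)(F)F`, C9-C2 and O8-C5 form. The substituted carbon at carbon path: this sulfine has two forms, and this step starts from the one with the larger group on carbon across from the oxygen; its barrier and reaction energy count from that form alone. The ring then has C2, with its side chain, next to C9, and C5, with its hydrogen, next to O8.

In the substituted carbon at oxygen path, drawn as `CC(=O)/[C:9](C)=[S+:6]/[O-:8].FC(F)(F)OC[C:2]#[CH:5]>>CC(=O)[C@@:9]1(C)[S:6][O:8][C:2](COC(F)(F)F)=[CH:5]1`, C9-C5 and O8-C2 form. The substituted carbon at oxygen path: this sulfine has two forms, and this step starts from the one with the larger group on carbon across from the oxygen; its barrier and reaction energy count from that form alone. Here the ring has C5, with its hydrogen, next to C9, and C2, with its side chain, next to O8. In both products C9-S6 drops to a single bond and C2-C5 drops to a double bond.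

That leaves three questions for us. How far have the new bonds come at each transition state? How high is each barrier? And what sets the two transition states apart?

Both transition states share one shape: the reacting atoms form a ring of five atoms, and the non-reacting carbonyl group on C9 is s-trans, with its oxygen on the side of its bond to C9 away from the double bond C9-S6.

Now for the new bonds. Bond orders are Wiberg bond orders in the IAO basis, at B3LYP-D3(BJ)/def2-SVP. Take the substituted carbon at carbon path, where C9-C2 has made 29% of its change in bond order at the transition state of the substituted carbon at carbon path, and O8-C5 has made 32% of its change in bond order. Turn then to the substituted carbon at oxygen path, where C9-C5 has made 36% of its change in bond order at the transition state of the substituted carbon at oxygen path, and O8-C2 has made 26% of its change in bond order.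

How high are the two barriers from the shared starting point? The setting, unless another is named: electronic energy, ωB97M-V/def2-TZVP//B3LYP-D3(BJ)/def2-SVP, the gas phase, with a barrier measured from the separated molecules. For this pair of paths, the calculation finds that from the substituted carbon at oxygen path to the substituted carbon at carbon path the barrier in electronic energy above the separated molecules at ωB97M-V/def2-TZVP//B3LYP-D3(BJ)/def2-SVP in the gas phase goes up by 2.0 kcal/mol, from 21.3 kcal/mol to 23.3 kcal/mol. On these barriers, the substituted carbon at oxygen path is favoured over the substituted carbon at carbon path, of the paths computed.

And what about the products of the two paths? Here the reaction energy in electronic energy between the separate, relaxed molecules of the two sides at ωB97M-V/def2-TZVP//B3LYP-D3(BJ)/def2-SVP in the gas phase on the substituted carbon at oxygen path, -52.6 kcal/mol, and that on the substituted carbon at carbon path, -51.6 kcal/mol, are about the same.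

What, then, sets the transition states apart? Begin with each pair of forming bonds as a whole: the mean share of their change in bond order that the two forming bonds have made at the transition state of the substituted carbon at oxygen path, 31%, and that at the transition state of the substituted carbon at carbon path, 31%, are about the same. As for their place along the path, the transition state is early in both paths.

How evenly do the two new bonds of a path move? The synchronicity at the transition state of the substituted carbon at carbon path, 0.95, is larger than that at the transition state of the substituted carbon at oxygen path, 0.83. Looking inside one pair of new bonds, O8-C5 and C9-C2 are about equally far along at the transition state of the substituted carbon at carbon path.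

One more pair of barriers remains for you to set beside the gap above: the barrier in electronic energy above the separated molecules at B3LYP-D3(BJ)/def2-SVP in the gas phase on the substituted carbon at carbon path, 12.9 kcal/mol, is higher than that on the substituted carbon at oxygen path, 11.6 kcal/mol.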